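How high is the barrier for `c1coc(-c2cn[c:2]([N:5]=[N+:8]=[N-:7])[n:9]c2)c1>>c1coc(-c2cn[c:2]3[n:5][n:8][n:7][n:9]3c2)c1`, and how much does that number depend on the level of theory?

Let's start with the bonds. N9-N7 forms. It joins N9, a nitrogen of the six-membered ring, to N7, the end atom of the azide chain, which carries the formal negative charge. Nothing has to be broken outright: each atom stays attached to the neighbours it had, and the one new link is the whole of the connectivity change. C2-N5 gains double-bond character, N5-N8 goes from double to aromatic as drawn, and N8-N7 changes its order in the same step. C2 carries the azide through N5, and N9 is bonded to C2, so the new link closes a five-membered ring of C2, N5, N8, N7 and N9. The formal charges on N8 and N7 are gone in the product, and the oxygen-containing ring on the far side stays as drawn.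

The step drawn here, read from left to right, is an azide-tetrazole ring closure.

The saddle point and the minima on both sides were optimised at B3LYP-D3(BJ)/def2-SVP, and every other level here is a single point on those geometries. So two questions are open. How high is the barrier at each level, and how far does each number lie from the one at the geometry's own level?

To fix the convention, energies are given in electronic energy at B3LYP-D3(BJ)/def2-SVP in the gas phase, unless something else is named, and a barrier is counted from the reactant at its lowest located minimum. On that footing the ring closure has a barrier in electronic energy above the reactant at its lowest located minimum at B3LYP-D3(BJ)/def2-SVP in the gas phase that comes to 24.8 kcal/mol. The next single point replaces only the basis set, and it gives a barrier in electronic energy above the reactant at its lowest located minimum at B3LYP-D3(BJ)/def2-TZVP//B3LYP-D3(BJ)/def2-SVP in the gas phase that comes to 24.5 kcal/mol. Replacing only the functional leads to a barrier in electronic energy above the reactant at its lowest located minimum at PBE0-D3(BJ)/def2-SVP//B3LYP-D3(BJ)/def2-SVP in the gas phase that comes to 25.0 kcal/mol. With both of those replacements made, the calculation has a barrier in electronic energy above the reactant at its lowest located minimum at PBE0-D3(BJ)/def2-TZVP//B3LYP-D3(BJ)/def2-SVP in the gas phase that comes to 23.9 kcal/mol. The remaining level is a separate pairing of functional and basis set, and there the step shows a barrier in electronic energy above the reactant at its lowest located minimum at M06-2X/6-311+G(d,p)//B3LYP-D3(BJ)/def2-SVP in the gas phase that comes to 26.5 kcal/mol.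

Now the product side. The geometry's own level assigns the step a 6.0 kcal/mol reaction energy in electronic energy between the separate, relaxed molecules of the two sides at B3LYP-D3(BJ)/def2-SVP in the gas phase. The basis set replacement gives a 5.9 kcal/mol reaction energy in electronic energy between the separate, relaxed molecules of the two sides at B3LYP-D3(BJ)/def2-TZVP//B3LYP-D3(BJ)/def2-SVP in the gas phase. The functional replacement gives a 1.9 kcal/mol reaction energy in electronic energy between the separate, relaxed molecules of the two sides at PBE0-D3(BJ)/def2-SVP//B3LYP-D3(BJ)/def2-SVP in the gas phase. Making both replacements yields a 0.4 kcal/mol reaction energy in electronic energy between the separate, relaxed molecules of the two sides at PBE0-D3(BJ)/def2-TZVP//B3LYP-D3(BJ)/def2-SVP in the gas phase. The remaining pairing yields a 2.5 kcal/mol reaction energy in electronic energy between the separate, relaxed molecules of the two sides at M06-2X/6-311+G(d,p)//B3LYP-D3(BJ)/def2-SVP in the gas phase.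

That leaves the second question, taken in the same order for the barrier. For the basis set, going from B3LYP-D3(BJ)/def2-SVP to B3LYP-D3(BJ)/def2-TZVP//B3LYP-D3(BJ)/def2-SVP, in electronic energy in the gas phase, moves the barrier, counted from the reactant at its lowest located minimum, by 0.2 kcal/mol, which counts as about the same. For the functional, going from B3LYP-D3(BJ)/def2-SVP to PBE0-D3(BJ)/def2-SVP//B3LYP-D3(BJ)/def2-SVP, in electronic energy in the gas phase, moves the barrier, counted from the reactant at its lowest located minimum, by 0.2 kcal/mol, which counts as about the same. For both replacements at once, going from B3LYP-D3(BJ)/def2-SVP to PBE0-D3(BJ)/def2-TZVP//B3LYP-D3(BJ)/def2-SVP, in electronic energy in the gas phase, moves the barrier, counted from the reactant at its lowest located minimum, by 0.8 kcal/mol, which counts as about the same. And for the remaining pairing, going from B3LYP-D3(BJ)/def2-SVP to M06-2X/6-311+G(d,p)//B3LYP-D3(BJ)/def2-SVP, in electronic energy in the gas phase, raises the barrier, counted from the reactant at its lowest located minimum, by 1.8 kcal/mol.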